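In `Clc1ccccc1-c1cc[c:6]([N:4]=[N+:1]=[N-:7])[n:9]c1>>Clc1ccccc1-c1cc[c:6]2[n:4][n:1][n:7][n:9]2c1` the one bond that has to be made is N9-N7, and no bond has to be broken. As drawn, from left to right, this step is an azide-tetrazole ring closure. The reactant `[N-:7]=[N+:1]=[N:4][c:6]1ccc(-c2ccccc2Cl)c[n:9]1` is a pyridine with two substituents, and N9 is its ring nitrogen. The azide group is attached through N4 to C6, the ring carbon directly bonded to N9. This chain of three nitrogens runs from N4 through N1, which carries a formal positive charge, to N7, which carries a formal negative charge and is bonded to N1 alone. In the reactant, N9 has two bonded neighbours, C6 and an unsubstituted ring carbon. The second substituent is a chlorophenyl group, attached to the pyridine at the ring carbon next to that unsubstituted carbon, and its chlorine stands on the carbon adjacent to the one bonded to the pyridine. The product `Clc1ccccc1-c1cc[c:6]2[n:4][n:1][n:7][n:9]2c1` is a neutral bicycle, drawn with no formal charges. Its new five-membered ring consists of C6, N4, N1, N7 and N9: one carbon and four nitrogens. This ring is fused to the six-membered ring, and C6 and N9 are the two atoms that the rings share. In the product, N9 has three ring bonds, the new one being N9-N7. C6-N4, a single bond in the reactant, gains double-bond character in the product. Each reaction energy is taken between the reactant and the product, each at its lowest located minimum; the two levels differ in how the energy is computed, not in the structures: the geometries are those of B3LYP-D3(BJ)/def2-SVP; the energies are electronic, in the gas phase. At B3LYP-D3(BJ)/def2-SVP this step's reaction energy is 1.6 kcal/mol; at ωB97M-V/def2-TZVP it is -4.3 kcal/mol, a shift of -5.9 kcal/mol; the reaction energy's sign turns between the two levels. In this class, with 401 steps counted, the shift has a median of -5.7 kcal/mol, eight of ten from -6.2 kcal/mol to -5.1 kcal/mol; among those counted, this step lies inside that span. Given a further step of the class, the class's rule gives that step's reaction energy at ωB97M-V/def2-TZVP as the one at B3LYP-D3(BJ)/def2-SVP less 5.7 kcal/mol, allowing 0.6 kcal/mol (how far that span reaches from its median); what the margin covers is the shift's spread among the counted steps, not the error of either level. Applied to this step, the rule turns 1.6 kcal/mol into -4.1 kcal/mol (less 5.7 kcal/mol); at ωB97M-V/def2-TZVP the calculation gives -4.3 kcal/mol, a gap of 0.2 kcal/mol, inside the margin.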